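`O=[C:5]1[CH2:7][C@@:2](c2cccnc2)(C(F)(F)F)[O:6]1`

The bonds that have to be broken are C7-C2 and O6-C5, and the two that each rise to a double bond are C7-C5 and C2-O6, in `O=[C:5]1[CH2:7][C@@:2](c2cccnc2)(C(F)(F)F)[O:6]1>>O=[C:5]=[CH2:7].FC(F)(F)[C:2](c1cccnc1)=[O:6]`. The step drawn here, read from left to right, is a [2+2] cycloreversion of a beta-lactone to a ketene and a carbonyl compound.

The reactant `O=[C:5]1[CH2:7][C@@:2](c2cccnc2)(C(F)(F)F)[O:6]1` is a single molecule built on a four-membered ring, whose atoms run in the sequence C5, C7, C2, O6. C5 is the carbonyl carbon of the lactone: it carries an exocyclic oxygen through a double bond, and within the ring it is bonded to the methylene carbon C7 and to the ring oxygen O6. C7 bears two hydrogens and links C5 to C2. C2 is a quaternary stereocentre. Its four substituents are C7, O6, a trifluoromethyl group and a pyridine ring, which is joined through a ring carbon that has one carbon between it and the ring nitrogen. Neither the trifluoromethyl group nor the pyridine ring holds a labelled atom, and both remain on C2 through the step. The exocyclic oxygen remains on C5.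

All four ring bonds are single as drawn, and each of them is among the bonds that change. C7-C2 and O6-C5 share no atom, and neither do C7-C5 and C2-O6. Breaking C7-C2 and O6-C5 divides the ring into two fragments of two atoms each: one holds C5 and C7, the other C2 and O6. One molecule thus gives two. The ketene `[CH2:7]=[C:5]=O` is new in its C7-C5 double bond, which stands beside the carbon-oxygen double bond at C5. The carbonyl compound `[O:6]=[C:2](c1cccnc1)C(F)(F)F` is new in its C2-O6 double bond, and C2, no longer a stereocentre, now bears O6, the trifluoromethyl group and the pyridine ring.

Counted from the reactant at its lowest located minimum; in this class one molecule passes through the saddle point; all at B3LYP-D3(BJ)/def2-SVP, geometries and harmonic frequencies too, as an ideal gas at 298.15 K and 1 atm. Added here are the changes in zero-point energy and thermal enthalpy and the entropy term, which is minus the temperature times the change in entropy. 53.3 kcal/mol in electronic energy, 50.0 kcal/mol in free energy: a correction of -3.3 kcal/mol. By itself the entropy term is -0.9 kcal/mol: on one molecule's way to the saddle point, translation and nearly all rotation stay as they were. Over 166 counted reactions of the class: a median of -3.4 kcal/mol, -4.2 kcal/mol to -2.7 kcal/mol for four in five; here it lies inside that range. Taking 3.4 kcal/mol off the electronic barrier of each of these reactions gave the one in free energy to within 0.8 kcal/mol in at least four cases in five: the margin to keep. Here: 49.9 kcal/mol with the median correction, 50.0 kcal/mol by the calculation: 0.1 kcal/mol apart, inside the margin.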